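Take nothing on trust and start from the drawing: `c1csc([C:4]#[N+:1][O-:3])c1.C[CH:7]=[O:5]>>C[C@H:7]1[O:3][N:1]=[C:4](c2cccs2)[O:5]1`. C4 carries a thiophene ring, joined through the ring carbon next to sulfur, and is triple-bonded to N1. N1 bears the formal plus charge and O3, attached to N1, the formal minus. In the other molecule, C7 carries a methyl group and a hydrogen and is double-bonded to O5. The step drawn here, read from left to right, is a 1,3-dipolar cycloaddition of a nitrile oxide to a carbonyl group.

Now read the two sides against each other. Two bonds form, C4-O5 and O3-C7. O5-C7 drops to a single bond. C4-N1 is drawn triple on the left and double on the right. O3-N1 is drawn as a single line on both sides, and N1 and O3 are neutral in the drawn product. That product holds a new ring of five atoms: C7, O3, N1, C4 and O5. The thiophene ring stays on C4, and the methyl group and the hydrogen stay on C7.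

Distances and energies are the calculation's to supply, and a sceptic asks for them atom by atom. The level is B3LYP-D3(BJ)/def2-SVP in the gas phase, the energies are given in electronic energy and a barrier is counted from the complex of the two partners, unless something else is named. Also, by bond order is meant the Wiberg bond order in the IAO basis.

How far apart do C4 and O5 stand, and O3 and C7, near the start of the stretch? 2% into the stretch of the path in which the bonds change, the electronic energy at B3LYP-D3(BJ)/def2-SVP in the gas phase stands at 8.4 kcal/mol above the complex of the two partners; C4-O5 is 2.40 Å long (bond order 0.04), O3-C7 is 2.48 Å long (0.07).

How high is the summit, and does a second level vouch for it? The calculation gives a barrier that comes to 18.4 kcal/mol above the complex of the two partners, in electronic energy at B3LYP-D3(BJ)/def2-SVP in the gas phase; beside it stands a barrier that comes to 18.0 kcal/mol above the complex of the two partners, in electronic energy at ωB97M-V/def2-TZVP//B3LYP-D3(BJ)/def2-SVP in the gas phase.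

Where does that summit stand on the way? The transition state lies at 44% of the stretch of the path in which the bonds change.

Does the transition state count as early or late, once the bond orders are consulted? Early or late is judged here by the bond orders: on average the two forming bonds have come 32% of their way at the transition state (early under 40%, late over 60%), which makes it early; the place on the way, in per cent of the stretch, is a second measure.

And what of C4-O5 and O3-C7 on the far side of the transition state? 77% into the stretch of the path in which the bonds change, the electronic energy at B3LYP-D3(BJ)/def2-SVP in the gas phase stands at 0.5 kcal/mol above the complex of the two partners; C4-O5 is 1.59 Å long (bond order 0.80), O3-C7 is 1.78 Å long (0.69).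

At 77% of that stretch the path is not yet at its end: the energy there lies 25.7 kcal/mol above the minimum at the product end of the path. The calculation arrives at a -25.2 kcal/mol reaction energy between the minima at the two ends of the path, in electronic energy at B3LYP-D3(BJ)/def2-SVP in the gas phase. With the geometries unchanged, a better level, ωB97M-V/def2-TZVP, gives this step a reaction energy of -35.3 kcal/mol.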